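On one side stands `C/[CH:8]=[CH:1]\CC#N`, whose double bond joins C8 and C1. C8 carries a methyl group, and C1 carries a methylene group that leads on to the cyano group. On the other side stands `Clc1ccc([C:9](=[O:10])[O:7][OH:6])cc1`, where the carbonyl carbon C9 bears O10 and a ring with chlorine in the para position. From C9 the chain runs through O7 to O6, and O6 holds H6. The whole step as drawn is `C/[CH:8]=[CH:1]\CC#N.Clc1ccc([C:9](=[O:10])[O:7][OH:6])cc1>>C[C@H:8]1[C@@H:1](CC#N)[O:6]1.Clc1ccc([C:9]([OH:10])=[O:7])cc1`.

As drawn, from left to right, this step is an epoxidation of an alkene by a peracid (the Prilezhaev reaction).

Which bonds change? C8-O6, C1-O6 and H6-O10 form, while O6-H6 and O6-O7 break. O7-C9 rises to a double bond, C9-O10 drops to a single bond, and C8-C1 drops to a single bond.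

What might one expect from these structures? The forecaster reasoned that all of this should happen in one barrier. The forecaster assumed a usual barrier for simple alkyl alkenes as its base. The forecaster reasoned that the cyano group should nudge this up a little, with one saturated carbon insulating it from the double bond. The forecaster judged that the para chlorine should nudge the barrier down. The forecaster reasoned that the exchange of a weak oxygen-oxygen bond and a carbon-carbon pi bond for two strong carbon-oxygen bonds should be strongly exothermic.

How high is the barrier, then? Unless something else is named, an energy here is an electronic energy at ωB97M-V/def2-TZVP on geometries from B3LYP-D3(BJ)/def2-SVP in the gas phase and a barrier is counted from the separated molecules. The calculation finds a barrier that comes to 22.4 kcal/mol above the separated molecules, in electronic energy at ωB97M-V/def2-TZVP//B3LYP-D3(BJ)/def2-SVP in the gas phase. The blind forecast of 16.0 kcal/mol for the barrier in electronic energy above the separated molecules at ωB97M-V/def2-TZVP//B3LYP-D3(BJ)/def2-SVP in the gas phase proved 6.4 kcal/mol too low.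

What happens to that figure as the kind of energy changes? Zero-point energy leaves a barrier that comes to 22.2 kcal/mol above the separated molecules, in electronic energy with zero-point energy at ωB97M-V/def2-TZVP//B3LYP-D3(BJ)/def2-SVP in the gas phase.

The enthalpy of activation is the enthalpy difference between the saddle point and the starting point: electronic energy plus zero-point and thermal energy plus the pressure-volume term. For this quantity the step has a barrier that comes to 22.3 kcal/mol above the separated molecules, in enthalpy at ωB97M-V/def2-TZVP//B3LYP-D3(BJ)/def2-SVP in the gas phase.

Free energy comes next, with a barrier that comes to 33.7 kcal/mol above the separated molecules, in free energy (harmonic, 1 atm) at ωB97M-V/def2-TZVP//B3LYP-D3(BJ)/def2-SVP in the gas phase. Treating the low modes after Grimme brings a barrier that comes to 35.4 kcal/mol above the separated molecules, in free energy (low modes after Grimme, 1 atm) at ωB97M-V/def2-TZVP//B3LYP-D3(BJ)/def2-SVP in the gas phase. Changing the standard state then gives a barrier that comes to 33.5 kcal/mol above the separated molecules, in free energy (low modes after Grimme, 1 M) at ωB97M-V/def2-TZVP//B3LYP-D3(BJ)/def2-SVP in the gas phase. Harmonic modes in that standard state give a barrier that comes to 31.8 kcal/mol above the separated molecules, in free energy (harmonic, 1 M) at ωB97M-V/def2-TZVP//B3LYP-D3(BJ)/def2-SVP in the gas phase.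

From where is the count made? The two partners can also form a complex, and the count can start at that minimum. From there the calculation has a barrier that comes to 27.5 kcal/mol above the complex of the two partners, in electronic energy at ωB97M-V/def2-TZVP//B3LYP-D3(BJ)/def2-SVP in the gas phase.

How far apart do the two zeros lie at the geometry level? Counted from the complex of the two partners the barrier in electronic energy at B3LYP-D3(BJ)/def2-SVP in the gas phase is 7.7 kcal/mol higher than counted from the separated molecules. One caution: in a basis of this size each partner borrows the other's basis functions once the two are close, which lowers the complex and the transition state by a few kcal/mol against the separated molecules (basis-set superposition).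

Where does the step lead? The step yields a reaction energy that comes to -53.0 kcal/mol between the separate, relaxed molecules of the two sides, in electronic energy at ωB97M-V/def2-TZVP//B3LYP-D3(BJ)/def2-SVP in the gas phase. The blind forecast of -52.0 kcal/mol for the reaction energy in electronic energy between the separate, relaxed molecules of the two sides at ωB97M-V/def2-TZVP//B3LYP-D3(BJ)/def2-SVP in the gas phase proved 1.0 kcal/mol too high, which counts as a hit. The path spans a reaction energy that comes to -59.1 kcal/mol between the minima at the two ends of the path, in electronic energy at ωB97M-V/def2-TZVP//B3LYP-D3(BJ)/def2-SVP in the gas phase. The same path shows a reaction energy that comes to -59.8 kcal/mol between the minima at the two ends of the path, in electronic energy at B3LYP-D3(BJ)/def2-SVP in the gas phase.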